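The bonds to be made in `[CH:3]#[N+:1][NH-:6].COc1ccc([C:7]#[CH:4])cc1>>COc1ccc(-[c:7]2[cH:3][n:1][nH:6][cH:4]2)cc1` are C3-C7 and N6-C4, and the triple bonds C3-N1 and C7-C4 are the ones to be given up. As drawn, from left to right, this step is a 1,3-dipolar cycloaddition of a nitrile imine to an alkyne. The first molecule, `[CH:3]#[N+:1][NH-:6]`, is a chain of three heavy atoms: C3 bears one hydrogen and is triple-bonded to N1, which carries the formal positive charge, and N1 is singly bonded to N6, which bears one hydrogen and the formal negative charge. The second molecule, `COc1ccc([C:7]#[CH:4])cc1`, is a terminal alkyne: C4 bears one hydrogen, and C7 is bonded to a benzene ring that carries a methoxy group para to the alkyne. C3 attaches to the alkyne carbon that bears the ring, N6 to the alkyne carbon that bears hydrogen. New in `COc1ccc(-[c:7]2[cH:3][n:1][nH:6][cH:4]2)cc1` is a five-membered ring of three carbons and two nitrogens, in which C7 bears the methoxyphenyl group, C3, C4 and N6 bear one hydrogen each, and N1 bears none; the product carries no formal charges. Barriers from the separated molecules, in electronic energy, in the gas phase, on geometries optimised at B3LYP-D3(BJ)/def2-SVP. This step's barrier is 7.9 kcal/mol at B3LYP-D3(BJ)/def2-SVP and 9.9 kcal/mol at B3LYP-D3(BJ)/def2-TZVP: it moves by +2.0 kcal/mol. That move has a median of +2.5 kcal/mol in its class (112 steps computed alike) and runs from +2.0 kcal/mol to +3.6 kcal/mol in eight of ten: this step lies at the lower edge of that span. The barrier at B3LYP-D3(BJ)/def2-TZVP of a next step computed alike is estimated by its barrier at B3LYP-D3(BJ)/def2-SVP with the class's median added, give or take 1.1 kcal/mol: the sum lay that near in eight of ten or more of the steps counted. Left as it stands, this step's 7.9 kcal/mol at B3LYP-D3(BJ)/def2-SVP lies 2.0 kcal/mol from its barrier at B3LYP-D3(BJ)/def2-TZVP; the class's median added gives a sum of 10.4 kcal/mol, 0.5 kcal/mol away: within the allowance. This step belongs to the 112 steps counted.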